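`C[C-:10]([N+:4](c1ccncc1)=[CH2:2])[CH:3]=[C:9](C)[CH3:7]>>C/[C:10]([N:4](c1ccncc1)[CH3:2])=[CH:3]/[C:9](C)=[CH2:7]`

`C[C-:10]([N+:4](c1cccnc1)=[CH2:2])[CH:3]=[C:9](C)[CH3:7]>>C/[C:10]([N:4](c1cccnc1)[CH3:2])=[CH:3]/[C:9](C)=[CH2:7]`

One class holds both reactions shown: taken from left to right as drawn, either one is a [1,6] shift of hydrogen from a methyl group, cis to the dipole on the far carbon of the vinyl group, to the methylene end of a vinyl azomethine ylide, giving an N-methyl-1-aminodiene.

The 4-pyridyl member and the 3-pyridyl member share one chain of reacting atoms, C2, N4, C10, C3, C9 and C7, and one reacting hydrogen, H7. On the left-hand side of each stands a vinyl azomethine ylide. N4 bears the formal positive charge and a double bond to the methylene carbon C2, C10 bears the formal negative charge and a methyl group, and C3 is joined by a double bond to C9, which bears two methyl groups, one of them C7 with H7 on it. On the right-hand side stands a neutral aminodiene, with C2 as a methyl carbon on N4. H7-C2 forms and H7-C7 breaks. C7-C9 rises to a double bond, as does C3-C10. C9-C3 drops to a single bond, as does N4-C2. The one group that is changed is the pyridyl ring, which sits on N4, an atom whose bonds change, on both sides and through a ring carbon. In the 4-pyridyl member that carbon stands opposite the ring nitrogen; in the 3-pyridyl member one ring carbon stands between the two.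

Reaction energies are ranked with their signs, the more negative being the lower, and not ranked at 1.0 kcal/mol or less apart; structures are not part of the comparison: reactants and products are the gas-phase ones in both media; right-hand side less left-hand side, taken between the reactant and the product, each at its lowest located minimum: that is either member's reaction energy; the reaction energies compared are electronic ones, from the single level B3LYP-D3(BJ)/def2-SVP.

For the reaction energy in the gas phase the calculation returns -30.1 kcal/mol for the 4-pyridyl member and -27.1 kcal/mol for the 3-pyridyl member, so that the 4-pyridyl member lies 3.0 kcal/mol lower.

In a conductor-like polarizable continuum model of toluene the reaction energy of the 4-pyridyl member is -30.9 kcal/mol and that of the 3-pyridyl member -27.8 kcal/mol: a difference of 3.1 kcal/mol, and the 4-pyridyl member lies lower.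

Subtracting the 4-pyridyl member's reaction energy from the 3-pyridyl member's gives the energy of a formal exchange: the 3-pyridyl member's reaction forwards, the 4-pyridyl member's backwards.

The step from the gas phase to the conductor-like model of toluene changes the reaction energy of the 4-pyridyl member by -0.8 kcal/mol and that of the 3-pyridyl member by -0.7 kcal/mol; the difference between the two changes by 0.1 kcal/mol, from +3.0 kcal/mol to +3.1 kcal/mol.

For 58 counted pairs from 63 reactions of the class, by size, reaction energies shift by 0.4 kcal/mol in the median and differences change by 0.7 kcal/mol; eight in ten differences change by no more than 1.0 kcal/mol; 51 pairs can be ranked in the gas phase, and in the conductor-like model of toluene the ranking is unchanged in 51, reversed in none and lost, as too close, in none; this pair was itself counted for the class.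

On a further pair from this class, the difference in the gas phase serves as the estimate in the conductor-like model of toluene, to within 1.0 kcal/mol eight times out of ten; the lower member stays the lower in 51 of 51 pairs that can be ranked; here the difference is no steadier than a single reaction energy, whose median shift is 0.4 kcal/mol against 0.7 kcal/mol; what is measured is the change of medium, not the error of the continuum model.

The rule, applied to this pair, misses by 0.1 kcal/mol, within the 1.0 kcal/mol allowed; the 4-pyridyl member stays the lower member, in the gas phase and in the conductor-like model of toluene.

How often such an estimate holds was counted on some computed cases of the class; for further cases it may hold less often.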